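Begin at the reactant end of the path, where every bond still stands as drawn: `CC(C)C[N@H+:4](C)[BH3-:3].C[CH:5]=[O:8]>>CC(C)C[N:4](C)[BH2:3].C[CH2:5][OH:8]`. As drawn, from left to right, this step is a transfer of two hydrogens from an amine borane to a carbonyl group. A careful sceptic takes nothing on trust and checks the drawing atom by atom. In `CC(C)C[N@H+:4](C)[BH3-:3]`, N4 carries a formal positive charge and B3 a formal negative one; N4 is bonded to B3, to H4, to a methyl group and to a branched alkyl chain, while B3 holds H3 and two further hydrogens. In `C[CH:5]=[O:8]`, C5 is double-bonded to O8 and also bears a methyl group and one hydrogen. Now the right side. In `CC(C)C[N:4](C)[BH2:3]`, N4 and B3 are bonded and each is formally neutral, with two hydrogens on B3. In `C[CH2:5][OH:8]`, C5 carries the former H3 and O8 carries the former H4. Read off these drawings, two bonds form, H4-O8 and H3-C5, and two break, H4-N4 and B3-H3, while C5-O8 drops to a single bond. The atoms H4 and H3 are the two that change owners: N4 and B3 give them away, O8 and C5 take them up.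

Nothing in the drawing says how high the climb is or where its top lies. Those are matters for the calculation, and its terms come now. Here the level is B3LYP-D3(BJ)/def2-SVP in the gas phase, energies are told in electronic energy and a barrier is measured from the complex of the two partners, save where something else is named. The bond orders are of Wiberg's kind, in the IAO basis.

Look at H4 and H3. How far does each stand from O8 and from C5 at a point on the way up? The point at 24% of the stretch of the path in which the bonds change has an electronic energy at B3LYP-D3(BJ)/def2-SVP in the gas phase of 10.5 kcal/mol above the complex of the two partners, with 1.56 Å for H4-O8 (bond order 0.14), 1.69 Å for H3-C5 (0.18), 1.05 Å for H4-N4 (0.74), 1.26 Å for B3-H3 (0.77).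

Next, the top of the climb: where does the transition state lie? The transition state is reached at 41% of the stretch of the path in which the bonds change. How high does that saddle point stand? The calculation gives a barrier of 13.6 kcal/mol at B3LYP-D3(BJ)/def2-SVP in the gas phase, in electronic energy, above the complex of the two partners. What does a second method say of the same saddle point? It comes to a barrier of 18.0 kcal/mol at ωB97M-V/def2-TZVP//B3LYP-D3(BJ)/def2-SVP in the gas phase, in electronic energy, above the complex of the two partners. How far have the four bonds come there? Early or late is judged here by the bond orders: on average the four forming and breaking bonds have come 41% of their way at the transition state (early under 40%, late over 60%), which makes it central; the place on the way, in per cent of the stretch, is a second measure. The path runs in one stage.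

Now turn to H4-N4 and B3-H3, the two bonds that must break. What is left of them on the far side of the saddle point, and where do H4 and H3 stand by then? The point at 99% of the stretch of the path in which the bonds change has an electronic energy at B3LYP-D3(BJ)/def2-SVP in the gas phase of 6.9 kcal/mol below the complex of the two partners, with 0.97 Å for H4-O8 (bond order 0.81), 1.11 Å for H3-C5 (0.90), 1.93 Å for H4-N4 (0.06), 2.11 Å for B3-H3 (0.04). From the point at 99% of that stretch the energy has 7.5 kcal/mol yet to fall to the minimum at the product end of the path. The step has a reaction energy of -14.4 kcal/mol at B3LYP-D3(BJ)/def2-SVP in the gas phase, in electronic energy, between the minima at the two ends of the path.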